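The bonds to be broken in `CO[C:9]1=[C:5]([Si](C)(C)C)[CH2:1][C:8](=O)[O:4][CH2:3]1>>CO[C:9]([C:5]([Si](C)(C)C)=[CH2:1])=[CH2:3].O=[C:8]=[O:4]` are C1-C8 and C3-O4. The step drawn here, read from left to right, is a retro-hetero-Diels-Alder loss of carbon dioxide from a 3,6-dihydro-2-pyranone to a diene.

The reactant `CO[C:9]1=[C:5]([Si](C)(C)C)[CH2:1][C:8](=O)[O:4][CH2:3]1` is a cyclic ester with six ring atoms, one of them oxygen, and one carbon-carbon double bond in the ring. That double bond joins C9 and C5. C9 bears a methoxy group and is also bonded to the methylene carbon C3, while C5 bears a trimethylsilyl group and is also bonded to the methylene carbon C1. C8 is the carbonyl carbon of the ester, bonded to C1, to the ring oxygen O4 and to an oxygen outside the ring. O4 links C8 to C3. The product side holds two molecules. The diene `[CH2:3]=[C:9](OC)[C:5](=[CH2:1])[Si](C)(C)C` is an open chain that runs from C3 through C9 and C5 to C1, with a methylene group at each end. Carbon dioxide `O=[C:8]=[O:4]` contains C8, O4 and the former carbonyl oxygen. Neither product holds a bond between atoms that are unbonded in the reactant. C1-C5 and C9-C3 each rise to a double bond, O4-C8 rises to a double bond, and C5-C9 drops to a single bond.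

By reaction energy is meant the difference between the separate, relaxed molecules of the two sides; electronic energies in the gas phase are used throughout; one set of geometries, optimised at B3LYP-D3(BJ)/def2-SVP, serves both levels. This step's reaction energy is 0.4 kcal/mol at B3LYP-D3(BJ)/def2-SVP and -5.7 kcal/mol at B3LYP-D3(BJ)/def2-TZVP, a shift of -6.1 kcal/mol; so the reaction energy changes sign with the level. For this class (492 counted steps), the median shift is -6.4 kcal/mol and eight of ten fall between -7.1 kcal/mol and -5.9 kcal/mol; this step, one of those counted, lies inside that span. Given a further step of the class, the reaction energy at B3LYP-D3(BJ)/def2-TZVP is estimated as the one at B3LYP-D3(BJ)/def2-SVP less 6.4 kcal/mol, give or take 0.7 kcal/mol, as far as that span reaches from the median; the margin is on the shift between the two levels alone, not on how accurate either level is. Applied to this step, the rule turns 0.4 kcal/mol into -6.0 kcal/mol (less 6.4 kcal/mol), against -5.7 kcal/mol at B3LYP-D3(BJ)/def2-TZVP; 0.3 kcal/mol apart, inside the margin.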